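Question: for the addition of `[O-:9][N+:1]#[C:2]Br` to `[CH2:7]=[CH:5]C(=O)c1ccco1`, how does the computed barrier depend on the level of theory applied to one set of optimised structures?

Two bonds have to be made, C2-C7 and O9-C5, and none is broken outright. The labelled reaction is `Br[C:2]#[N+:1][O-:9].O=C(c1ccco1)[CH:5]=[CH2:7]>>O=C(c1ccco1)[C@H:5]1[O:9][N:1]=[C:2](Br)[CH2:7]1`. C2 is the carbon that carries bromine, and O9 is the negatively charged oxygen on N1. C7 is the methylene end of the alkene, and C5 is the carbon next to the carbonyl group that bears the furan ring. In the drawn structures C2-N1 drops to a double bond and C7-C5 drops to a single bond. The product `O=C(c1ccco1)[C@@H]1CC(Br)=NO1` holds a new ring of five members, with the acyl group on the carbon bound to oxygen. At the saddle point the reacting atoms form a ring of five atoms, and the carbonyl group is s-cis to the reacting C7-C5 double bond.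

The saddle point and the minima on both sides were optimised at B3LYP-D3(BJ)/def2-SVP; every other level enters as a single point on those structures. How high is the barrier, and what does each other level do to it? The convention comes before any number: energies are given in electronic energy at B3LYP-D3(BJ)/def2-SVP in the gas phase, unless something else is named, and a barrier is counted from the separated molecules.

The shifts are taken level by level, starting with the geometry's own level stripped of its correction term: in electronic energy in the gas phase, the change from B3LYP-D3(BJ)/def2-SVP to B3LYP/def2-SVP//B3LYP-D3(BJ)/def2-SVP raises the barrier, counted from the separated molecules, by 6.3 kcal/mol. With the other basis set, in electronic energy in the gas phase, the change from B3LYP-D3(BJ)/def2-SVP to B3LYP-D3(BJ)/def2-TZVP//B3LYP-D3(BJ)/def2-SVP raises the barrier, counted from the separated molecules, by 1.9 kcal/mol. Next, in electronic energy in the gas phase, the change from B3LYP-D3(BJ)/def2-SVP to M06-2X/6-31G(d)//B3LYP-D3(BJ)/def2-SVP raises the barrier, counted from the separated molecules, by 3.8 kcal/mol. Then, in electronic energy in the gas phase, the change from B3LYP-D3(BJ)/def2-SVP to M06-2X/def2-TZVP//B3LYP-D3(BJ)/def2-SVP raises the barrier, counted from the separated molecules, by 7.5 kcal/mol. For the remaining level, in electronic energy in the gas phase, the change from B3LYP-D3(BJ)/def2-SVP to ωB97M-V/def2-TZVP//B3LYP-D3(BJ)/def2-SVP raises the barrier, counted from the separated molecules, by 4.8 kcal/mol.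

Now the barriers themselves, in the same order. The starting value is a barrier in electronic energy above the separated molecules at B3LYP-D3(BJ)/def2-SVP in the gas phase that comes to 1.9 kcal/mol. The single points yield a barrier in electronic energy above the separated molecules at B3LYP/def2-SVP//B3LYP-D3(BJ)/def2-SVP in the gas phase that comes to 8.3 kcal/mol. Beside it stands a barrier in electronic energy above the separated molecules at B3LYP-D3(BJ)/def2-TZVP//B3LYP-D3(BJ)/def2-SVP in the gas phase that comes to 3.9 kcal/mol. Then comes a barrier in electronic energy above the separated molecules at M06-2X/6-31G(d)//B3LYP-D3(BJ)/def2-SVP in the gas phase that comes to 5.7 kcal/mol. The next entry is a barrier in electronic energy above the separated molecules at M06-2X/def2-TZVP//B3LYP-D3(BJ)/def2-SVP in the gas phase that comes to 9.5 kcal/mol. The list closes with a barrier in electronic energy above the separated molecules at ωB97M-V/def2-TZVP//B3LYP-D3(BJ)/def2-SVP in the gas phase that comes to 6.7 kcal/mol.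

What does the ring closure release? At the geometry's own level the calculation finds a -48.4 kcal/mol reaction energy in electronic energy between the separate, relaxed molecules of the two sides at B3LYP-D3(BJ)/def2-SVP in the gas phase. The single points follow with a -42.7 kcal/mol reaction energy in electronic energy between the separate, relaxed molecules of the two sides at B3LYP/def2-SVP//B3LYP-D3(BJ)/def2-SVP in the gas phase. Next is a -45.5 kcal/mol reaction energy in electronic energy between the separate, relaxed molecules of the two sides at B3LYP-D3(BJ)/def2-TZVP//B3LYP-D3(BJ)/def2-SVP in the gas phase. After that comes a -60.1 kcal/mol reaction energy in electronic energy between the separate, relaxed molecules of the two sides at M06-2X/6-31G(d)//B3LYP-D3(BJ)/def2-SVP in the gas phase. The same structures give a -51.9 kcal/mol reaction energy in electronic energy between the separate, relaxed molecules of the two sides at M06-2X/def2-TZVP//B3LYP-D3(BJ)/def2-SVP in the gas phase. The answer ends with a -55.9 kcal/mol reaction energy in electronic energy between the separate, relaxed molecules of the two sides at ωB97M-V/def2-TZVP//B3LYP-D3(BJ)/def2-SVP in the gas phase.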